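`C=CC[N+:5](=[CH2:8])[O-:2].c1cncc([C:4]#[CH:9])c1`

Bonds that change in this step: C8-C4 forms and O2-C9 forms. Those are the two new bonds. Alongside them, C8-N5 drops to a single bond, and C4-C9, drawn triple in the alkyne, is drawn double in the product. N5-O2 is drawn single on both sides, so the drawings alone say nothing about it.

The two reactants are `C=CC[N+:5](=[CH2:8])[O-:2]` and `c1cncc([C:4]#[CH:9])c1`. In one of them N5 carries the formal positive charge, O2 the negative one, and C8 is a methylene end doubly bonded to N5; the allyl group also hangs on N5. In the other, C4 is the alkyne carbon that bears the pyridyl ring and C9 is the terminal carbon with its hydrogen. The carbon end C8 meets the substituted C4, and the oxygen end O2 meets the terminal C9. The product is `C=CC[N:5]1[CH2:8][C:4](c2cccnc2)=[CH:9][O:2]1`, with the pyridyl group still on C4 and the allyl group still on N5. At the saddle point the reacting atoms form a ring of five atoms: O2, N5, C8, C4, C9.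

All geometries, meaning the saddle point and the minima on both sides, were optimised at B3LYP-D3(BJ)/def2-SVP in the gas phase. Every other level below is a single point on those structures.

Questions for myself. How high is the barrier at the geometry's own level? What does each other level give for that saddle point, and which way does each shift go?

Convention for the energies: barriers are counted from the separated molecules; unless something else is named they are given in electronic energy, in the gas phase, at B3LYP-D3(BJ)/def2-SVP.

For the geometry's own level the calculation gives a barrier in electronic energy above the separated molecules at B3LYP-D3(BJ)/def2-SVP in the gas phase that comes to 8.0 kcal/mol. The matching energy of reaction is a reaction energy in electronic energy between the separate, relaxed molecules of the two sides at B3LYP-D3(BJ)/def2-SVP in the gas phase that comes to -51.9 kcal/mol.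

Same functional name, other basis set: here I note a barrier in electronic energy above the separated molecules at B3LYP-D3(BJ)/6-31G(d)//B3LYP-D3(BJ)/def2-SVP in the gas phase that comes to 7.0 kcal/mol, and beside it a reaction energy in electronic energy between the separate, relaxed molecules of the two sides at B3LYP-D3(BJ)/6-31G(d)//B3LYP-D3(BJ)/def2-SVP in the gas phase that comes to -54.0 kcal/mol.

Now the other names, keeping the geometry's basis set to start with. For the next one, set against B3LYP-D3(BJ)/def2-SVP, PBE0-D3(BJ)/def2-SVP//B3LYP-D3(BJ)/def2-SVP lowers the barrier, counted from the separated molecules, by 1.6 kcal/mol, both in electronic energy in the gas phase. The number itself is a barrier in electronic energy above the separated molecules at PBE0-D3(BJ)/def2-SVP//B3LYP-D3(BJ)/def2-SVP in the gas phase that comes to 6.5 kcal/mol, with a reaction energy in electronic energy between the separate, relaxed molecules of the two sides at PBE0-D3(BJ)/def2-SVP//B3LYP-D3(BJ)/def2-SVP in the gas phase that comes to -59.5 kcal/mol.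

Then the range-separated one: set against B3LYP-D3(BJ)/def2-SVP, ωB97X-D/def2-SVP//B3LYP-D3(BJ)/def2-SVP raises the barrier, counted from the separated molecules, by 2.4 kcal/mol, both in electronic energy in the gas phase. Its single point has a barrier in electronic energy above the separated molecules at ωB97X-D/def2-SVP//B3LYP-D3(BJ)/def2-SVP in the gas phase that comes to 10.4 kcal/mol, with a reaction energy in electronic energy between the separate, relaxed molecules of the two sides at ωB97X-D/def2-SVP//B3LYP-D3(BJ)/def2-SVP in the gas phase that comes to -56.7 kcal/mol.

The remaining level differs in both name and basis set. Its single points yield a barrier in electronic energy above the separated molecules at M06-2X/6-311+G(d,p)//B3LYP-D3(BJ)/def2-SVP in the gas phase that comes to 12.5 kcal/mol and a reaction energy in electronic energy between the separate, relaxed molecules of the two sides at M06-2X/6-311+G(d,p)//B3LYP-D3(BJ)/def2-SVP in the gas phase that comes to -50.2 kcal/mol. As for the shift, set against B3LYP-D3(BJ)/def2-SVP, M06-2X/6-311+G(d,p)//B3LYP-D3(BJ)/def2-SVP raises the barrier, counted from the separated molecules, by 4.5 kcal/mol, both in electronic energy in the gas phase.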